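Which bonds have to be made and broken in `N#C[C:1]([C:3]1=[C:7]([CH3:5])CCCC1)=[O:2]>>N#C/[C:1](=[C:3]1\CCCC[C:7]1=[CH2:5])[OH:2]`? As drawn, from left to right, this step is a [1,5] sigmatropic shift of hydrogen from a methyl group, cis to the carbonyl group, to the oxygen of an enone or enal, giving a dienol. Name them by their labels, and you have it: H5-O2 forms and H5-C5 breaks. What is the reactant? You are looking at a ring of six carbons with one double bond in it, C7-C3. C3 carries the carbonyl carbon C1, which holds the oxygen O2 and a cyano group. C7, the neighbouring ring carbon, carries the methyl carbon C5, and H5 is one of the hydrogens on that methyl group. How are the two ends of the step connected? Walk from C5 through C7, C3 and C1 to O2: that chain of atoms carries the change. And what is new in the product? C5-C7 rises to a double bond, C7-C3 drops to a single bond, C3-C1 rises to a double bond, and C1-O2 drops to a single bond. O2 now bears the former H5 as a hydroxyl group, C1 bears that hydroxyl group beside the cyano group, and C5 has become a methylene end on the ring. On geometries from B3LYP-D3(BJ)/def2-SVP throughout: electronic energies in the gas phase, with barriers from the reactant at its lowest located minimum. 27.7 kcal/mol at B3LYP/def2-SVP, 27.5 kcal/mol at B3LYP-D3(BJ)/def2-SVP: this step's barrier moves by -0.2 kcal/mol between the two. Eight of ten of the 225 steps of its class computed alike show a move between -0.6 kcal/mol and +0.2 kcal/mol, with a median of -0.3 kcal/mol: this step lies inside that span. The class's median move is small, -0.3 kcal/mol, so it is the allowance that counts; take what B3LYP/def2-SVP gives for the barrier of a next step computed alike, add the class's median, and the result estimates the B3LYP-D3(BJ)/def2-SVP barrier within an allowance of 0.5 kcal/mol: among the steps counted the allowance covered eight of ten or more. Taken as it is, this step's barrier at B3LYP/def2-SVP misses the one at B3LYP-D3(BJ)/def2-SVP by 0.2 kcal/mol; the sum with the median is 27.4 kcal/mol, 0.1 kcal/mol the distance left: within the allowance. None of the 225 steps counted is this step.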